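Look at the groups on the reacting atoms in `Brc1ccc([CH2:6][OH:7])cc1.C1CC1[N:9]=[CH2:4]>>Brc1ccc([CH:6]=[O:7])cc1.C1CC1[NH:9][CH3:4]`. C6 is a benzylic carbon: it carries the hydroxyl group O7-H7, the hydrogen H6, a second hydrogen, and a benzene ring with a bromine para to C6. C4 is the methylene end of the imine, double-bonded to N9, and N9 carries a cyclopropyl group, a three-membered ring. The step drawn here, read from left to right, is an uncatalysed transfer of two hydrogens from an alcohol to an imine. Which hydrogen goes where? H6 passes from carbon to carbon: H6-C6 breaks and H6-C4 forms. H7 passes from oxygen to nitrogen: O7-H7 breaks and H7-N9 forms. What of C6-O7 and C4-N9? C6-O7 rises to a double bond, and C4-N9 drops to a single bond. And what do you have that is new at the end? You have an aldehyde at C6 and a secondary amine at N9, whose carbon C4 is now a methyl group. On geometries from B3LYP-D3(BJ)/def2-SVP throughout: electronic energies in the gas phase, with barriers from the separated molecules. At M06-2X/def2-TZVP this step's barrier is 27.8 kcal/mol, at ωB97M-V/def2-TZVP 27.7 kcal/mol: a move by -0.1 kcal/mol. The moves of 188 steps computed alike in its class have the median -0.1 kcal/mol; between -0.7 kcal/mol and +0.3 kcal/mol fall eight of ten moves: this step lies inside that span. A small median move, -0.1 kcal/mol: the allowance is what to mind; the ωB97M-V/def2-TZVP barrier of a next step computed alike is estimated from its M06-2X/def2-TZVP barrier by adding the class's median, and 0.6 kcal/mol is the allowance: it held in eight of ten or more of these steps. By themselves this step's two barriers differ by 0.1 kcal/mol; the median puts the sum at 27.7 kcal/mol, a distance of 0.0 kcal/mol: within the allowance. This step belongs to the 188 steps counted.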